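Notes on this step: `c1cc([C:3]2=[CH:7][C:2](=[O:5])[C:9](=[O:10])[O:6]2)ccc1C1OCCO1>>c1cc([C:3]([CH:7]=[C:2]=[O:5])=[O:6])ccc1C1OCCO1.[C-:9]#[O+:10]`.

Bonds to break: O6-C9 and C9-C2, the two bonds that hold C9 in the ring. Bonds to make between atoms that start apart: none, so everything else is a change of order among atoms already joined. Start from the reactant, `[O:5]=[C:2]1[CH:7]=[C:3](c2ccc(C3OCCO3)cc2)[O:6][C:9]1=[O:10]`. Its ring has five atoms: C3, C7, C2, C9 and O6. C3 carries the aryl group and is double-bonded to C7, which holds the ring's one hydrogen. C2 and C9 are neighbouring carbonyl carbons, with O5 on C2 and O10 on C9, and O6 is the ring oxygen linking C9 back to C3.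

Now walk round the atoms. Once its two ring bonds are gone, C9 has O10 as its one neighbour, so C9-O10 rises to a triple bond and carbon monoxide, `[C-]#[O+]`, leaves. O6 now has C3 as its one neighbour, so O6-C3 rises to a double bond. C3 then has the aryl group, O6 and C7 around it, so C7-C3 drops to a single bond. C2 has O5 and C7 as neighbours, so C2-C7 rises to a double bond. The ring is gone, and what remains is an open chain, `[O:5]=[C:2]=[CH:7][C:3](=[O:6])c1ccc(C2OCCO2)cc1`: an aryl ketone at C3, with a ketene end at C2 that still bears O5.

Energies are electronic, at B3LYP-D3(BJ)/def2-SVP; the barrier is counted from the minimum at the reactant end of the path; each number in a solvent rests on single points at the gas-phase geometries and is set against the gas phase; 0.5 kcal/mol or less counts as about the same. In the calculation, this loss of carbon monoxide from the ring comes with a barrier of 28.6 kcal/mol in the gas phase. Acetonitrile raises the barrier by 3.4 kcal/mol in the conductor-like model and raises it by 4.6 kcal/mol in SMD. Toluene raises the barrier by 1.8 kcal/mol in the conductor-like model and raises it by 3.0 kcal/mol in SMD. Of the two solvents in the conductor-like model, acetonitrile gives the higher barrier, by 1.6 kcal/mol. The aryl group on C3 carries the dioxolane ring at the position opposite, and none of the atoms of these two rings is labelled. By charge is meant the IAO charge. The labelled atoms are the five ring atoms C3, C7, C2, C9 and O6 plus the carbonyl oxygens O5 and O10, and at them O6-C9 and C9-C2 break, O6-C3 and C2-C7 rise to double bonds, C9-O10 rises to a triple bond and C7-C3 drops to a single bond. The labelled atoms bear about as much charge, whatever its sign, at the transition state as at the reactant end of the path. In every 100 steps computed alike whose labelled atoms bear about as much charge, signs aside, at the transition state, acetonitrile in the conductor-like model lowers the barrier in 46, raises it in 18 and leaves it about the same in 36: this step belongs to the 18 with the higher barrier; in SMD acetonitrile raises this step's barrier.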